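The question is which bonds change in the step below and what its barrier comes to in two calculations on the same geometries. On the left of `[CH3:6][OH:9].CC(C)C[C:4](C(F)(F)F)=[O:5]>>[CH2:6]=[O:9].CC(C)C[C@@H:4](C(F)(F)F)[OH:5]`, C6 of methanol bears O9 and three hydrogens, H6 among them, and O9 bears H9. C4 of the ketone bears O5 by a double bond, a trifluoromethyl group and an isobutyl group, which reaches C4 through its methylene end. Neither C4 nor O5 bears a hydrogen on this side, and no atom of either molecule carries a formal charge. The step drawn here, read from left to right, is an uncatalysed transfer of two hydrogens from an alcohol to a carbonyl group.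

The two hydrogens go to different atoms of the ketone. H6 passes from carbon to carbon: H6-C6 breaks and H6-C4 forms. H9 passes from oxygen to oxygen: O9-H9 breaks and H9-O5 forms. C6-O9 rises to a double bond, and C4-O5 drops to a single bond. No bond between carbon and oxygen is lost outright, no bond to fluorine changes, and the trifluoromethyl and isobutyl groups stay on C4 as drawn. The products are formaldehyde, `[CH2:6]=[O:9]`, where C6 keeps two hydrogens, and the alcohol `CC(C)C[C@H:4]([OH:5])C(F)(F)F`, where C4 now bears the former H6 and O5 bears the former H9. With four different groups on it, C4 is a stereocentre in this alcohol, and it is drawn with one configuration.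

On geometries from B3LYP-D3(BJ)/def2-SVP throughout: electronic energies in the gas phase, with barriers from the separated molecules. This step's barrier is 19.9 kcal/mol at B3LYP-D3(BJ)/def2-SVP and 26.5 kcal/mol at B3LYP-D3(BJ)/def2-TZVP: it moves by +6.6 kcal/mol. The class's own record, 92 steps computed alike: a median move of +5.5 kcal/mol, eight of ten from +4.6 kcal/mol to +6.2 kcal/mol: this step lies over the upper end of that span. Add the class's median to a barrier at B3LYP-D3(BJ)/def2-SVP: in eight of ten or more of these steps the sum lay within 0.9 kcal/mol of the barrier at B3LYP-D3(BJ)/def2-TZVP; on a next step of the class allow for as much. On this step itself 19.9 kcal/mol with the median added gives 25.4 kcal/mol, 1.1 kcal/mol from the 26.5 kcal/mol at B3LYP-D3(BJ)/def2-TZVP: outside that allowance; without the median added the miss is 6.6 kcal/mol; this step is one of the 92 steps counted.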